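`C/[CH:5]=[N:6]/[C:8](C)=[CH:2]/C`

The bonds at stake are C5-C2, C8-C2, C8-N6 and C5-N6, all four named on the labelled atoms of `C/[CH:5]=[N:6]/[C:8](C)=[CH:2]/C>>C[CH:5]1[N:6]=[C:8](C)[CH:2]1C`. This step is classed by the bonds that change in it: a carbon-carbon bond forms, a carbon-nitrogen single bond becomes a double bond, a carbon-carbon double bond becomes a single bond and a carbon-nitrogen double bond becomes a single bond; the other members are steps that start from one molecule, taken from a public data set and computed anew, that share this pattern. For the class it counts which bonds change and which of them share an atom, nothing else in the molecule; no member has more than 10 non-hydrogen atoms. The reactant `C/[CH:5]=[N:6]/[C:8](C)=[CH:2]/C` is an open chain without a ring, and neither it nor the product carries a formal charge. Its four-atom backbone runs C5, N6, C8, C2, with one double bond between C5 and N6 and another between C8 and C2, joined by the single bond between N6 and C8. C5 carries one hydrogen and a methyl group. N6 carries no hydrogen and no group beyond its two chain neighbours. C8 carries a methyl group and no hydrogen. C2 carries one hydrogen and a methyl group. C5 and C2 are the two ends of the backbone, with N6 and C8 standing between them. C5-C2 forms and joins those ends. C8-C2 drops to a single bond, C8-N6 rises to a double bond, and C5-N6 drops to a single bond. At the saddle point the reacting atoms form a ring of four atoms. The product `C[C:8]1=[N:6][CH:5](C)[CH:2]1C` has a four-membered ring of three carbons and one nitrogen, in which C5 and C2 are now saturated carbons. Electronic energies in the gas phase, barriers from the minimum at the reactant end of the path; both levels on geometries from B3LYP-D3(BJ)/def2-SVP. At B3LYP/def2-SVP this step's barrier is 37.3 kcal/mol, at B3LYP-D3(BJ)/def2-SVP 37.0 kcal/mol: a move by -0.3 kcal/mol. The class's own record, 289 steps computed alike: a median move of -0.3 kcal/mol, eight of ten from -0.8 kcal/mol to +0.1 kcal/mol: this step lies inside that span. The class's median move is small, -0.3 kcal/mol, so it is the allowance that counts; the barrier at B3LYP-D3(BJ)/def2-SVP of a next step computed alike is estimated by its barrier at B3LYP/def2-SVP with the class's median added, give or take 0.5 kcal/mol: of the steps counted, eight of ten or more bear that out. Two distances for this step: 0.3 kcal/mol between its barriers at B3LYP/def2-SVP and at B3LYP-D3(BJ)/def2-SVP as they stand, 0.0 kcal/mol once the median is added (37.0 kcal/mol): the latter is within the allowance. This step is one of the 289 steps counted.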